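`[c:6]1([O-:4])cc(c(nn1)/C=C/c1ccc(cc1)-n1cncc1)C.[CH3:8][Br:7]`

On the page, the oxygen O4 carries the negative charge and sits on the ring carbon C6, and the methyl carbon C8 carries Br7: `[c:6]1([O-:4])cc(c(nn1)/C=C/c1ccc(cc1)-n1cncc1)C.[CH3:8][Br:7]>>Cc1c[c:6](nnc1/C=C/c1ccc(-n2cncc2)cc1)[O:4][CH3:8].[Br-:7]`. C6 belongs to a six-membered ring with two adjacent nitrogens, and one of them is bonded directly to C6. The same ring bears a methyl group and a styryl arm, and that arm ends in a benzene ring with an imidazole on it. C8 has three hydrogens beside Br7. As drawn, the step is a substitution of halide by an aryloxide. One bond forms and one breaks: O4-C8 forms, C8-Br7 breaks.

What would a chemist make of that from the drawing alone? The forecaster reasoned that the charge on O4 would spread through C6 into the ring, especially onto the ring nitrogen bonded to C6. It reasoned that the styryl arm would spread it further. The forecaster concluded that O4 would be a fairly weak base that would have to gather charge back as it bonds. The ring should give up some of its delocalization at the saddle point, and that should raise the barrier. The forecaster argued that bromide should leave easily and that a strong carbon-oxygen bond should form, so the step should release energy and that should hold the barrier back. It judged that the released energy should favour an early transition state, while the weak nucleophile should pull it toward a balanced one. The forecaster expected C8-Br7 to be stretched there and O4-C8 to sit beyond its final length.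

Now to the optimised structures. For scale, the computation returns C8-Br7 of length 1.97 Å in the path's first minimum and an O4-C8 distance of 1.45 Å at the product end. The saddle point shows 2.01 Å for O4-C8 and 2.40 Å for C8-Br7 at the transition state. The guess of 2.02 Å for O4-C8 is 0.01 Å longer than the calculated value. On the breaking bond, the forecast of 2.38 Å for C8-Br7 is 0.02 Å shorter than the calculated value.

Wiberg bond orders and charges were computed with GFN2-xTB. The same structure carries an O4-C8 bond order of 0.32 at the transition state, a C8-Br7 bond order of 0.57 and a C6-O4 bond order of 1.40.

That leaves the height of the step. A neural network potential named OrbMol v2 gave both geometries and energies. Gas-phase free energy (298 K and 1 atm, Grimme's treatment of low modes) is meant, measured from the complex of both partners, if nothing else is said. The calculation puts this step at a 15.6 kcal/mol barrier. The blind forecast of 14.0 kcal/mol for the barrier lies 1.6 kcal/mol under the calculated value. The barrier rests on one initial conformer. The potential stands in for ωB97M-V/def2-TZVPD.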